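`CO[C:3]1=[C:7](OC(C)(C)C)[CH2:5][N:9]=[N:4][CH2:1]1`

A methoxy group sits on C3 and a tert-butoxy group on C7, and these two carbons share the double bond of the ring. Next to them stand the methylene carbons, C1 beside C3 and C5 beside C7. C1 is bonded to N4 and C5 to N9, and the two nitrogens are joined by a double bond. The step is drawn as `CO[C:3]1=[C:7](OC(C)(C)C)[CH2:5][N:9]=[N:4][CH2:1]1>>CO[C:3]([C:7](OC(C)(C)C)=[CH2:5])=[CH2:1].[N:9]#[N:4]`. As drawn, from left to right, this step is a retro-Diels-Alder loss of dinitrogen from a 3,6-dihydropyridazine to a diene. C5-N9 and C1-N4 break. C7-C3 drops to a single bond, C5-C7 and C3-C1 rise to a double bond, and N4-N9 ends as the triple bond of dinitrogen.

The forecaster reasoned that six electrons shift in a cycle, and it concluded that the path should run in one stage with no intermediate. It reasoned that the strong pull toward dinitrogen should keep the transition state from being late, and it judged that the transition state should be central. The forecaster reasoned that such a good leaving group should keep the barrier below that of an all-carbon ring. The forecaster expected the tert-butoxy group on C7 to be the better donor into the new double bond at C5, so C5-N9 should lengthen ahead of C1-N4.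

The level is B3LYP-D3(BJ)/def2-SVP in the gas phase and the energies are given in electronic energy, unless something else is named; a barrier is counted from the minimum at the reactant end of the path. Bond orders are Wiberg bond orders in the IAO basis and charges are IAO charges. Where does the transition state lie? The transition state lies at 27% of the stretch of the path in which the bonds change. The bonds to watch are C5-N9 and C1-N4. In the calculation, 26% into the stretch of the path in which the bonds change, the electronic energy at B3LYP-D3(BJ)/def2-SVP in the gas phase stands at 9.7 kcal/mol above the minimum at the reactant end of the path; C5-N9 is 1.77 Å long (bond order 0.65), C1-N4 is 1.84 Å long (0.61). By these lengths, the guess that C5-N9 would lengthen ahead of C1-N4 does not hold.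

How high is the barrier? The calculation gives a barrier in electronic energy above the minimum at the reactant end of the path at ωB97M-V/def2-TZVP//B3LYP-D3(BJ)/def2-SVP in the gas phase that comes to 13.2 kcal/mol. Beside it stands a barrier in electronic energy above the minimum at the reactant end of the path at B3LYP-D3(BJ)/def2-SVP in the gas phase that comes to 9.7 kcal/mol. The blind forecast of 28.0 kcal/mol for the barrier in electronic energy above the minimum at the reactant end of the path at B3LYP-D3(BJ)/def2-SVP in the gas phase was 18.3 kcal/mol too high.

As to the position of the transition state, the blind forecast that the transition state would be central does not hold: the two breaking bonds have made 37% of their change in bond order at the transition state, on average: by that measure (under 40% early, over 60% late) it is early; where it lies on the way, in per cent of the stretch, is another measure.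

Do C5-N9 and C1-N4 change together or one after the other? At the transition state, C1-N4 and C5-N9 are about equally far along. C5-N9 is half changed at 36% of the stretch of the path in which the bonds change, and C1-N4 is half changed at 34% of that stretch. The blind forecast that C5-N9 would change before C1-N4 along the path has the numbers leaning against it: they put C1-N4 slightly ahead, though not by enough on every measure for a firm call.

What remains of C5-N9 and C1-N4 beyond the transition state? 48% into the stretch of the path in which the bonds change, the electronic energy at B3LYP-D3(BJ)/def2-SVP in the gas phase stands at 1.6 kcal/mol above the minimum at the reactant end of the path; C5-N9 is 2.01 Å long (bond order 0.31), C1-N4 is 2.07 Å long (0.28). At 48% of that stretch the path is not yet at its end: the energy there lies 39.3 kcal/mol above the minimum at the product end of the path. The step has a reaction energy of -37.7 kcal/mol in electronic energy between the minima at the two ends of the path at B3LYP-D3(BJ)/def2-SVP in the gas phase.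

Does the whole change run in one stage or in several? The blind forecast that the path would run in one stage holds: along the path the bonds change in one stage. On the same geometries the more reliable ωB97M-V/def2-TZVP gives this step a reaction energy of -42.8 kcal/mol.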